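The two reactions share one partner, the nitrile oxide `[O-:2][N+:3]#[C:1]c1ccc(F)cc1`, in which C1 carries the fluorophenyl ring and is bonded to N3, and N3 is bonded to O2. As drawn, N3 bears the formal positive charge and O2 the formal negative charge. The other partner is a terminal alkyne. In `[CH:5]#[C:4]COC` the triple bond C4-C5 has a methoxymethyl group on C4 and a hydrogen on C5, and in `[CH:5]#[C:4]C` a methyl group stands on C4 in its place. The methoxymethyl member runs as `Fc1ccc([C:1]#[N+:3][O-:2])cc1.COC[C:4]#[CH:5]>>COC[c:4]1[c:1](-c2ccc(F)cc2)[n:3][o:2][cH:5]1`. Two bonds form, C1-C4 and O2-C5, and a ring of five atoms closes, running O2, N3, C1, C4, C5. The product of this member is `COC[c:4]1[cH:5][o:2][n:3][c:1]1-c1ccc(F)cc1`, and the methyl member gives its counterpart with the methyl group on C4.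

The one change therefore sits directly on a reacting atom: C4 is an end of the new C1-C4 bond. In the methoxymethyl group a methylene carbon separates the oxygen from C4. C1, N3, O2 and C5 carry the same substituents in both members. What does this exchange do to the barrier, and what happens at the atoms that react?

Unless the sentence names something else, read every energy as electronic energy at ωB97M-V/def2-TZVP on geometries from B3LYP-D3(BJ)/def2-SVP in the gas phase and every barrier as measured from the separated molecules. In the calculation, from the methyl member to the methoxymethyl member the barrier in electronic energy above the separated molecules at ωB97M-V/def2-TZVP//B3LYP-D3(BJ)/def2-SVP in the gas phase goes down by 2.4 kcal/mol, from 16.6 kcal/mol to 14.2 kcal/mol.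

Now the two transition states. By bond order is meant the Wiberg bond order in the IAO basis, by charge the IAO charge, at B3LYP-D3(BJ)/def2-SVP. The group stands on C4. The bond to ask about next is C1-C4, which ends on that substituted carbon, and O2-C5, which ends on the carbon with the hydrogen, stands beside it. How far has each new bond come in each member? At the transition state of the methoxymethyl member, C1-C4 and O2-C5 are about equally far along. For the methyl partner, at the transition state of the methyl member, C1-C4 and O2-C5 are about equally far along. Along the path of each reaction, the transition state is early in both members. Across the pair, the two members are about the same in the share of its change in bond order that C1-C4 has made, the share of its change in bond order that O2-C5 has made, the charge on C1, the charge on O2 and the charge on C5, all at the transition state.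

The atom that carries the group is C4, and the charge on C4 at the transition state of the methoxymethyl member, -0.10 e, is more negative than that at the transition state of the methyl member, -0.06 e.

Where does the step end? The reaction energy in electronic energy between the separate, relaxed molecules of the two sides at ωB97M-V/def2-TZVP//B3LYP-D3(BJ)/def2-SVP in the gas phase for the methyl member, -81.4 kcal/mol, is higher than that for the methoxymethyl member, -85.5 kcal/mol.

How far does the effect hang on the level? The barrier in electronic energy above the separated molecules at B3LYP-D3(BJ)/def2-SVP in the gas phase for the methoxymethyl member, 9.7 kcal/mol, is lower than that for the methyl member, 13.0 kcal/mol.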